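Look at the reactant first, `C/[CH:8]=[CH:4]/[CH:2](O)[OH:7]`, and ask yourself what sits where. C2 carries two hydroxyl groups, and one of them is O7 with its hydrogen H7. C2 is joined to C4, C4 is doubly bonded to C8, and C8 bears a methyl group and the hydrogen H8. Now follow the chain with your finger: H7, O7, C2, C4, C8, H8. What happens if the two hydrogens at its ends meet? The chain becomes a ring of six atoms, and that is the ring of reacting atoms at the transition state.

The whole step is `C/[CH:8]=[CH:4]/[CH:2](O)[OH:7]>>O[CH:2]=[O:7].C[C:8]#[CH:4].[H][H]`. Three bonds break and one bond forms. O7-H7 breaks, C8-H8 breaks, C2-C4 breaks, and H7-H8 forms. C2-O7 rises to a double bond, and you get `O=CO`. C4-C8 rises to a triple bond, so what remains of the carbon chain is `C#CC`, and the two hydrogens leave as `[H][H]`.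

What would somebody say who has only these drawings? The forecaster reasoned that pushing out a hydrogen molecule is costly, since two strong bonds to hydrogen are given up and C2-C4 would have to stretch as well. It thought the second hydroxyl group on C2 and the methyl group on C8 would help only slightly, and it expected the products to offer hardly any driving force. On the sequence, the forecaster pictured H8 moving off C8 with hydride character, and it expected H7-H8 to become short only once C8-H8 had lengthened. The forecaster argued that a costly step with a product-like electron distribution at the top should have a late transition state. It expected a single continuous motion, with no pause on the way.

Now walk along the path yourself. Two conventions before the numbers: energies are given in electronic energy at B3LYP-D3(BJ)/def2-SVP in the gas phase, unless something else is named, and a barrier is counted from the minimum at the reactant end of the path. Also, bond orders are Wiberg bond orders in the IAO basis.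

Stop at a point on the reactant side and look at the four bonds of the ring that form or break: at 25% of the stretch of the path in which the bonds change the electronic energy at B3LYP-D3(BJ)/def2-SVP in the gas phase is 47.7 kcal/mol above the minimum at the reactant end of the path, with H7-H8 at 1.41 Å (bond order 0.05), C8-H8 at 1.14 Å (0.86), C2-C4 at 1.98 Å (0.79), O7-H7 at 0.98 Å (0.80). Keep your eye on the two hydrogens and on the carbon-carbon distance, and go on to the top of the hill. There, at 56% of that stretch the energy is 85.9 kcal/mol, with H7-H8 at 0.88 Å (bond order 0.60), C8-H8 at 1.63 Å (0.25), C2-C4 at 2.12 Å (0.36), O7-H7 at 1.42 Å (0.27).

How high is the hill, then? The path's own summit corresponds to an 85.9 kcal/mol barrier in electronic energy above the minimum at the reactant end of the path at B3LYP-D3(BJ)/def2-SVP in the gas phase. Single points on the same geometries give a 92.7 kcal/mol barrier in electronic energy above the minimum at the reactant end of the path at ωB97M-V/def2-TZVP//B3LYP-D3(BJ)/def2-SVP in the gas phase. Against these heights, the blind forecast of 72.0 kcal/mol for the barrier in electronic energy above the minimum at the reactant end of the path at B3LYP-D3(BJ)/def2-SVP in the gas phase came out 13.9 kcal/mol too low.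

Where on the path does the summit stand? The blind forecast that the transition state would be late holds: judged by how far the bond changes have come, the transition state is late.

Do the two bonds that release the hydrogens go separately? In the calculation, along the path C8-H8 and O7-H7 change together. As for the new bond between the hydrogens, the blind forecast that C8-H8 would change before H7-H8 along the path has the numbers leaning for it: they put C8-H8 ahead, though not by enough on every measure for a firm call.

One question is left, whether the path pauses anywhere. On the course of the path, the forecast that the path would run in one stage holds: along the path the bonds change in one stage.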